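For the reaction `C(C)n1nnc(c1)CN(C)C[C:9]#[CH:7].O(c1ccc(cc1)[N:8]=[N+:4]=[N-:3])C>>[cH:7]1[c:9]([n:3][n:4][n:8]1-c1ccc(OC)cc1)CN(C)Cc1cn(CC)nn1`, what is the barrier, and how long are C7-N8 and C9-N3 at the transition state?

The drawing shows a cycloaddition of an azide to a terminal alkyne that gives the 1,4-triazole.

The substrate bears the alkyne. C7 is its terminal carbon with one hydrogen, and C9 carries the methylene group that joins it to the amine nitrogen. That nitrogen also bears a methyl group and a second methylene group, and this one links it to a triazole ring with an ethyl group. The anisyl azide carries a chain of three nitrogens on its ring: N8 is bonded to the ring carbon, N4 stands in the middle and N3 is the terminal atom. The methoxy group sits para to N8. Two bonds form, C7-N8 and C9-N3. The product holds a new five-membered ring.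

The forecaster saw the structures, the bonds that change, the method and what was asked, but no number. The forecaster reasoned that the azide would have to bend at N4 and that the alkyne would have to bend away from linearity. It expected this distortion to be the main cost in the barrier. The forecaster judged the alkyne to be essentially unactivated. It reasoned that the methylene group next to C9 would offer no conjugation. It thought the para-methoxy group would barely change the barrier for a neutral alkyne. The forecaster reasoned that electronic energy counted from separated molecules would carry no entropy penalty. It expected dispersion contact between the aryl ring and the triazole-bearing side chain to bring the barrier down as well. The forecaster concluded that the barrier would fall toward the lower end of what such a step should cost.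

For the geometry, the forecaster mistook N3 for the more nucleophilic end, which in an azide is the substituted nitrogen, and reasoned that N3 would be less encumbered than the aryl-bearing N8. It expected C9-N3 to be the shorter bond at the saddle point. It reasoned that the substituent on N8 and its conjugation with the ring would keep C7-N8 the longer bond.

Barriers are counted from the separated molecules, as gas-phase electronic energy. A neural network potential named OrbMol v2 produced geometries and energies. The potential approximates ωB97M-V/def2-TZVPD. A small network taught on similar steps at the potential's target DFT level corrected geometries and energies alike.

In the calculation the step has a barrier that comes to 18.8 kcal/mol; the blind guess of 17.0 kcal/mol for the barrier was 1.8 kcal/mol too low. For the step as drawn, the two sides differ by an energy of reaction of -72.2 kcal/mol between the isolated, relaxed molecules of the two sides. One starting conformer underlies the barrier.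

In the product the two new bonds stand at a C7-N8 distance of 1.35 Å at the path's end and a C9-N3 distance of 1.36 Å at the product end of the path.

Now the saddle point. Wiberg bond orders and charges were computed with GFN2-xTB. The two new bonds show a bond order of 0.24 for C7-N8 in the transition structure and a bond order of 0.27 for C9-N3. The alkyne unit has a bond order of 2.58 for C7-C9. The azide chain has a bond order of 1.43 for N8-N4 and a bond order of 2.08 for N4-N3.

As for distances, the optimised saddle point shows C7-N8 of length 2.13 Å at the saddle point; the forecast of 2.18 Å for C7-N8 was 0.05 Å too long. Its partner among the new bonds comes out with C9-N3 measuring 2.15 Å at the saddle. The guess of 2.03 Å for C9-N3 ended up 0.12 Å too short.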